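Two bonds have to be made in `[CH:6]#[N+:5][S-:9].C[C:1](C)=[CH:4]c1ccccc1Cl>>C[C:1]1(C)[S:9][N:5]=[CH:6][C@@H:4]1c1ccccc1Cl`: C6-C4 and S9-C1. No bond breaks: C6-N5 drops to a double bond, and C4-C1 drops to a single bond. The partner that brings C6 is a chain of three heavy atoms, `[CH:6]#[N+:5][S-:9]`. C6 carries one hydrogen and is joined to N5 by a triple bond; N5 bears a formal positive charge, and S9, at the other end, bears a formal negative charge. The two ends of this chain, C6 and S9, are the atoms that take up new bonds, and N5, in the middle, stays bonded to the same two atoms.

The other partner, `C[C:1](C)=[CH:4]c1ccccc1Cl`, is a trisubstituted alkene. Its double bond joins C1, which carries two methyl groups and no hydrogen, to C4, which carries one hydrogen and an ortho-chlorophenyl group. The labels fix the pairing: C6 bonds to C4, the carbon with the aryl group, and S9 bonds to C1, the carbon with the two methyl groups.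

The product, `C[C:1]1(C)[S:9][N:5]=[CH:6][C@@H:4]1c1ccccc1Cl`, holds a five-membered ring. Going round it, C1 is bonded to S9, S9 to N5, N5 to C6 by a double bond, C6 to C4, and C4 to C1. N5 and S9 carry no formal charge in this structure. C1 keeps both methyl groups, C6 keeps its hydrogen, and C4 keeps its hydrogen and the aryl group. C4 is now the one stereocentre of the ring, drawn with a defined configuration. Sulfur, which ended the chain, is now a ring atom between C1 and N5, and the chlorine stays on the aryl ring, outside the bond changes.

No structure was relaxed in a solvent: each number there rests on single points at the gas-phase geometries and is set against the gas phase; energies are electronic, at B3LYP-D3(BJ)/def2-SVP, the barrier counted from the complex of the two partners; 0.5 kcal/mol or less counts as about the same. The calculation gives a barrier of 12.6 kcal/mol in the gas phase. With the conductor-like model, acetonitrile raises the barrier by 1.1 kcal/mol; toluene raises it by 0.6 kcal/mol. With SMD, acetonitrile raises the barrier by 1.2 kcal/mol; toluene raises it by 0.7 kcal/mol. The conductor-like model and SMD lie within 0.5 kcal/mol of each other in the barrier, for each solvent. By charge is meant the IAO charge. The labelled atoms are C1 and C4 of the alkene and C6, N5 and S9 of the chain; C6-C4 and S9-C1 form at them, C6-N5 drops to a double bond and C4-C1 drops to a single bond. Signs aside, the labelled atoms bear about as much charge at the transition state as at the reactant end of the path. Take 100 steps computed alike whose labelled atoms bear about as much charge, signs aside, at the transition state: acetonitrile in the conductor-like model lowers the barrier in 46 of them, leaves it about the same in 36 and raises it in 18; this step is among the 18 with the higher barrier; in SMD acetonitrile raises this step's barrier.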